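At the reactant end of the path, before any bond has started to change, there are two molecules, `C=C=O` and `CSC=C=O`. The step that joins them is drawn as `O=[C:2]=[CH2:7].CS[CH:9]=[C:4]=O>>CS[C@H:9]1[C:2](=O)[CH2:7][C:4]1=O`. The step drawn here, read from left to right, is a [2+2] cycloaddition of two ketenes to a cyclobutane-1,3-dione.

What does the unsubstituted ketene bring to the step? C2 carries a doubly bonded oxygen and is also doubly bonded to C7. C7 is a methylene end, with two hydrogens on it and no other group.

What does the sulfur-bearing ketene bring? It has the same chain of atoms, with one change at its outer carbon. C4 carries a doubly bonded oxygen and is also doubly bonded to C9. C9 carries one hydrogen and a methylthio group, attached through the sulfur atom. The sulfur therefore stands directly on a reacting atom, and the methyl group stands one atom further out. C2 and C4, the two carbonyl carbons, carry nothing beyond their oxygen atoms and their double bonds to carbon.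

Which new bonds join the two molecules? C7-C4 is a new bond, from the methylene end of the unsubstituted ketene to the carbonyl carbon of its partner. C2-C9 is the other new bond, from the carbonyl carbon of the unsubstituted ketene to the carbon that bears the sulfur. Each of the two new bonds thus links an outer carbon of one ketene to a carbonyl carbon of the other.

What becomes of the double bonds between carbon atoms? C7-C2 drops to a single bond, and C9-C4 drops to a single bond. No bond breaks as drawn, and the oxygen atoms stay doubly bonded to C2 and C4.

What stands at the product end of the path? It is `CS[CH:9]1[C:2](=O)[CH2:7][C:4]1=O`, a ring of four carbon atoms in the order C9, C2, C7, C4. The two carbonyl groups sit at C2 and C4. Between them lie the methylene carbon C7 on one side and, on the other, C9 with its hydrogen and its methylthio group.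

Energies are electronic, at B3LYP-D3(BJ)/def2-SVP in the gas phase, counted from the complex of the two partners; how far a bond has come means the share made of its change in Wiberg bond order between the path's two ends. The barrier comes to 17.2 kcal/mol, the reaction energy to -20.3 kcal/mol. The saddle point in numbers: C7-C4 1.73 Å (bond order 0.64) and C2-C9 2.78 Å (bond order 0.12).

There the two forming bonds have come 40% of their way on the mean; in its class, 68 steps computed alike, the median is 39% and eight of ten lie between 29% and 47%: this step lies inside that span. Cut in two at their median reaction energy, -27.8 kcal/mol, these steps part so: the more downhill half has its saddle points at a median of 33%, the other half at 43%: in this class the bonds have come less far at the saddle points of the more downhill steps; this step is of the less downhill half. Its class beside two others computed alike, in the order of their median reaction energies; each gives that median and the median of how far the bonds have come at the saddle points: 223 steps of the kind a 1,3-dipolar cycloaddition of a nitrone to an alkyne: -43.3 kcal/mol, 31%; this step's own class, 68 steps: -27.8 kcal/mol, 39%; 408 steps of the kind a cheletropic loss of sulfur dioxide from a 3-sulfolene to a diene: +1.1 kcal/mol, 54%. Of every 100 steps of this step's class 99 have the bond in C7-C4's place further along at the saddle point, 1 the one in C2-C9's place, and in 0 the two are level or no call can be made; in this step C7-C4 is the further along. At the more reliable ωB97M-V/def2-TZVP the median reaction energy for the cheletropic loss of sulfur dioxide from a 3-sulfolene to a diene would be about +14 kcal/mol in place of +1.1 kcal/mol.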